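`CC[n:3]1[n:5][c:2](COC)[o:9][c:8]1=O`

Look at the ring with me. It has five members. N3 carries an ethyl group, C2 carries a methoxymethyl group, and C8 bears a carbonyl oxygen. O9 links C2 to C8, and N5 sits between N3 and C2. Here is the step as drawn: `CC[n:3]1[n:5][c:2](COC)[o:9][c:8]1=O>>CC[N-:3][N+:5]#[C:2]COC.O=[C:8]=[O:9]`. As drawn, from left to right, this step is a loss of carbon dioxide from a 1,3,4-oxadiazol-2(3H)-one to a nitrile imine. What has to go? C2-O9 breaks and N3-C8 breaks, so C8 and O9 leave as carbon dioxide, while the ethyl group stays on N3 and the methoxymethyl group stays on C2.

How high should this climb be? The forecaster pictured the ring as strongly delocalized. It reasoned that the ethyl group would donate only weakly. It thought that the methoxymethyl group would offer no conjugation to the dipole. Carbon dioxide should be extremely stable, but the nitrile imine should be a high-energy species. The forecaster concluded that the reaction would be clearly uphill. It reasoned that both bonds would have to be largely broken before the fragments could relax. It expected a transition state like the products, and it expected the barrier to stand above the reaction energy.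

Now fix the convention: unless the sentence names something else, read every energy as electronic energy at ωB97M-V/def2-TZVP on geometries from B3LYP-D3(BJ)/def2-SVP in the gas phase and every barrier as measured from the reactant at its lowest located minimum. In the calculation, the step needs a barrier of 58.9 kcal/mol in electronic energy above the reactant at its lowest located minimum at ωB97M-V/def2-TZVP//B3LYP-D3(BJ)/def2-SVP in the gas phase. The blind forecast of 42.0 kcal/mol for the barrier in electronic energy above the reactant at its lowest located minimum at ωB97M-V/def2-TZVP//B3LYP-D3(BJ)/def2-SVP in the gas phase lies 16.9 kcal/mol under the calculated value.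

But which barrier do you mean? Zero-point energy enters with a barrier of 55.8 kcal/mol in electronic energy with zero-point energy above the reactant at its lowest located minimum at ωB97M-V/def2-TZVP//B3LYP-D3(BJ)/def2-SVP in the gas phase. Enthalpy brings a barrier of 56.4 kcal/mol in enthalpy above the reactant at its lowest located minimum at ωB97M-V/def2-TZVP//B3LYP-D3(BJ)/def2-SVP in the gas phase. What is the free energy of activation? It is the gap between the saddle point and the reactant, the quantity on which a rate depends. Here you read a barrier of 55.0 kcal/mol in free energy (harmonic, 1 atm) above the reactant at its lowest located minimum at ωB97M-V/def2-TZVP//B3LYP-D3(BJ)/def2-SVP in the gas phase. Change the standard state and you have a barrier of 55.0 kcal/mol in free energy (harmonic, 1 M) above the reactant at its lowest located minimum at ωB97M-V/def2-TZVP//B3LYP-D3(BJ)/def2-SVP in the gas phase. Treat the low modes separately and you reach a barrier of 55.1 kcal/mol in free energy (low modes after Grimme, 1 atm) above the reactant at its lowest located minimum at ωB97M-V/def2-TZVP//B3LYP-D3(BJ)/def2-SVP in the gas phase. Its partner for the other standard state is a barrier of 55.1 kcal/mol in free energy (low modes after Grimme, 1 M) above the reactant at its lowest located minimum at ωB97M-V/def2-TZVP//B3LYP-D3(BJ)/def2-SVP in the gas phase.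

What about the method? On the geometries optimised at B3LYP-D3(BJ)/def2-SVP, the saddle point's and those of the minima on both sides, the barrier in electronic energy above the reactant at its lowest located minimum in the gas phase comes to 52.4 kcal/mol at B3LYP-D3(BJ)/def2-SVP, 53.5 kcal/mol at B3LYP-D3(BJ)/6-31G(d), 57.8 kcal/mol at PBE0-D3(BJ)/def2-TZVP, 59.3 kcal/mol at ωB97X-D/def2-SVP and 58.9 kcal/mol at ωB97M-V/def2-TZVP. Step by step, going from B3LYP-D3(BJ)/def2-SVP to B3LYP-D3(BJ)/6-31G(d)//B3LYP-D3(BJ)/def2-SVP, in electronic energy in the gas phase, raises the barrier, counted from the reactant at its lowest located minimum, by 1.1 kcal/mol. Next, going from B3LYP-D3(BJ)/def2-SVP to PBE0-D3(BJ)/def2-TZVP//B3LYP-D3(BJ)/def2-SVP, in electronic energy in the gas phase, raises the barrier, counted from the reactant at its lowest located minimum, by 5.4 kcal/mol. Finally, going from B3LYP-D3(BJ)/def2-SVP to ωB97X-D/def2-SVP//B3LYP-D3(BJ)/def2-SVP, in electronic energy in the gas phase, raises the barrier, counted from the reactant at its lowest located minimum, by 6.9 kcal/mol.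

And the surroundings? At B3LYP-D3(BJ)/def2-SVP, in electronic energy, a conductor-like polarizable continuum model of toluene in place of the gas phase lowers the barrier, counted from the reactant at its lowest located minimum, by 1.7 kcal/mol, and at B3LYP-D3(BJ)/def2-SVP, in electronic energy, the SMD (solvation model based on density) continuum model of toluene in place of the gas phase lowers the barrier, counted from the reactant at its lowest located minimum, by 1.4 kcal/mol. In the same way, at B3LYP-D3(BJ)/def2-SVP, in electronic energy, a conductor-like polarizable continuum model of acetonitrile in place of the gas phase lowers the barrier, counted from the reactant at its lowest located minimum, by 3.2 kcal/mol, and at B3LYP-D3(BJ)/def2-SVP, in electronic energy, the SMD (solvation model based on density) continuum model of acetonitrile in place of the gas phase lowers the barrier, counted from the reactant at its lowest located minimum, by 2.6 kcal/mol.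

Where does the step lead? The calculation finds a reaction energy of 45.9 kcal/mol in electronic energy between the minima at the two ends of the path at ωB97M-V/def2-TZVP//B3LYP-D3(BJ)/def2-SVP in the gas phase. The geometry's own level yields a reaction energy of 40.3 kcal/mol in electronic energy between the minima at the two ends of the path at B3LYP-D3(BJ)/def2-SVP in the gas phase. You also get a reaction energy of 50.2 kcal/mol in electronic energy between the separate, relaxed molecules of the two sides at ωB97M-V/def2-TZVP//B3LYP-D3(BJ)/def2-SVP in the gas phase. The blind forecast of 29.0 kcal/mol for the reaction energy in electronic energy between the separate, relaxed molecules of the two sides at ωB97M-V/def2-TZVP//B3LYP-D3(BJ)/def2-SVP in the gas phase lies 21.2 kcal/mol under the calculated value.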